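`CC(=O)OCS[C:6]([O:2][CH2:1][CH:3]=[CH2:8])=[S:4]`

The bonds I look at are S4-C8 and O2-C1 in `CC(=O)OCS[C:6]([O:2][CH2:1][CH:3]=[CH2:8])=[S:4]>>CC(=O)OCS[C:6](=[O:2])[S:4][CH2:8][CH:3]=[CH2:1]`. S4-C8 forms, joining the doubly bonded sulfur to the end carbon of the three-carbon chain, and O2-C1 breaks, cutting that chain from its oxygen. Around them the drawing shifts too: C6-O2 rises to a double bond, S4-C6 drops to a single bond, C1-C3 rises to a double bond and C3-C8 drops to a single bond. So the chain ends up on sulfur through its other end, with C3 still in the middle. The ester end of the molecule is drawn alike on both sides.

The step drawn here, read from left to right, is a [3,3] rearrangement of an O-allylic thiono compound to the S-allylic thiolo compound, drawn as one step.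

In the calculation, the reacting atoms form a ring of six atoms at the transition state, and that ring is a boat. What I want from it is a single figure for the climb, yet that figure depends on choices. How high is the saddle point? Counted from where? And how far does the answer move when the energy method changes?

Energies are given in electronic energy at ωB97M-V/def2-TZVP//B3LYP-D3(BJ)/def2-SVP in the gas phase and a barrier is counted from the reactant at its lowest located minimum, unless something else is named. The step comes with a barrier of 30.8 kcal/mol above the reactant at its lowest located minimum, in electronic energy at ωB97M-V/def2-TZVP//B3LYP-D3(BJ)/def2-SVP in the gas phase.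

Now the starting point. What if the count begins elsewhere? The same saddle point also comes with a barrier of 28.0 kcal/mol above the minimum at the reactant end of the path, in electronic energy at ωB97M-V/def2-TZVP//B3LYP-D3(BJ)/def2-SVP in the gas phase.

Then the method. What happens if nobody touches the structures and only the energy is worked out anew? Keeping the structures of the saddle point and of the minima on both sides as B3LYP-D3(BJ)/def2-SVP gave them, the barrier in electronic energy above the reactant at its lowest located minimum in the gas phase is 25.3 kcal/mol at B3LYP-D3(BJ)/def2-SVP, 30.6 kcal/mol at M06-2X/6-311+G(d,p), 31.9 kcal/mol at M06-2X/def2-TZVP, 31.6 kcal/mol at ωB97X-D/def2-TZVP and 30.8 kcal/mol at ωB97M-V/def2-TZVP.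

How far does each method stand from the one that made the geometries? Taking them in turn, with B3LYP-D3(BJ)/def2-SVP as the reference, M06-2X/6-311+G(d,p)//B3LYP-D3(BJ)/def2-SVP gives a barrier, counted from the reactant at its lowest located minimum, that is 5.3 kcal/mol higher, in electronic energy in the gas phase. Next, with B3LYP-D3(BJ)/def2-SVP as the reference, M06-2X/def2-TZVP//B3LYP-D3(BJ)/def2-SVP gives a barrier, counted from the reactant at its lowest located minimum, that is 6.6 kcal/mol higher, in electronic energy in the gas phase. Last, with B3LYP-D3(BJ)/def2-SVP as the reference, ωB97X-D/def2-TZVP//B3LYP-D3(BJ)/def2-SVP gives a barrier, counted from the reactant at its lowest located minimum, that is 6.3 kcal/mol higher, in electronic energy in the gas phase.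

Where does the step lead? The path has a reaction energy of -11.7 kcal/mol between the minima at the two ends of the path, in electronic energy at B3LYP-D3(BJ)/def2-SVP in the gas phase. It also has a reaction energy of -12.9 kcal/mol between the minima at the two ends of the path, in electronic energy at ωB97M-V/def2-TZVP//B3LYP-D3(BJ)/def2-SVP in the gas phase.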